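How far does the barrier of this ring closure depend on the kind of calculation, and what should I allow for on the next step of its kind?

Good question, and the place to begin is the drawing, with the groups on and next to the reacting atoms: `C/[C:1](O)=[C:2](\C)[CH:6]=[C:3](N)N>>C[C:1]1(O)[C:3](N)(N)[CH:6]=[C:2]1C`. A carbon-carbon bond forms, a carbon-carbon single bond becomes a double bond and two carbon-carbon double bonds become single bonds: this pattern the step shares with the other members of its class, steps that start from one molecule, all from a public data set, all recomputed alike. Of a structure only the changing bonds, and which of them have an atom in common, decide on membership; 10 non-hydrogen atoms is the largest member's size.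

The reactant is an open-chain diene, with the double bonds C1-C2 and C3-C6 joined through C2-C6. C1 bears a hydroxyl group and a methyl group, and C2 bears a methyl group. C3 bears two amino groups, and C6, which lies between C2 and C3, bears one hydrogen. C1 and C3 are the two ends of the diene, and they are the atoms that join: C1-C3 forms. C1-C2 drops to a single bond, C3-C6 drops to a single bond, and C2-C6 rises to a double bond. At the saddle point the reacting atoms form a ring of four atoms. The product is a cyclobutene. New in it are the four-membered ring and two saturated carbons bonded to each other: C1, with its hydroxyl and methyl groups, and C3, with its two amino groups.

Barriers from the minimum at the reactant end of the path, in electronic energy, in the gas phase, on geometries optimised at B3LYP-D3(BJ)/def2-SVP. From B3LYP-D3(BJ)/def2-SVP to ωB97M-V/def2-TZVP this step's barrier goes from 51.7 kcal/mol to 51.1 kcal/mol: by -0.6 kcal/mol. Over 388 steps of the class, computed alike, that change has a median of +1.2 kcal/mol; its middle eight tenths run from -0.1 kcal/mol to +2.5 kcal/mol: this step lies under the lower end of that span. Here the allowance outweighs the class's median move, +1.2 kcal/mol; take the barrier at B3LYP-D3(BJ)/def2-SVP of a next step computed alike and add the median of its class; the barrier at ωB97M-V/def2-TZVP should lie within 1.3 kcal/mol of that: it held in eight of ten or more of these steps. Left as it stands, this step's 51.7 kcal/mol at B3LYP-D3(BJ)/def2-SVP lies 0.6 kcal/mol from its barrier at ωB97M-V/def2-TZVP; the class's median added gives a sum of 52.9 kcal/mol, 1.8 kcal/mol away: outside the allowance; on this step the median added makes the miss larger, not smaller. This step belongs to the 388 steps counted.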